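`CC(C)/[CH:1]=[S+:7]/[O-:4].CCS[CH:5]=[CH2:2]`

The bonds to make are C1-C2 and O4-C5, and I read them off the reaction as drawn: `CC(C)/[CH:1]=[S+:7]/[O-:4].CCS[CH:5]=[CH2:2]>>CCS[C@H:5]1[O:4][S:7][C@H:1](C(C)C)[CH2:2]1`. As drawn, from left to right, this step is a 1,3-dipolar cycloaddition of a sulfine (a thiocarbonyl oxide) to an alkene. This sulfine has two forms, and this step starts from the one with the larger group on carbon across from the oxygen; its barrier and reaction energy count from that form alone.

Now I walk through the atoms. C1 carries the isopropyl group and a hydrogen, and it is doubly bonded to S7. S7 carries O4, and the drawing puts the positive charge on S7 and the negative charge on O4. In the partner, C5 carries the ethylthio group, and C2 is the methylene end of the double bond. So the new bond C1-C2 closes at the methylene end, and O4-C5 forms at the carbon with the ethylthio group. C1-S7 drops to a single bond. C2-C5 drops to a single bond. I walk round the product: C5, O4, S7, C1, C2, and back to C5. That is a ring of five atoms. The ethylthio group stays on C5, and the isopropyl group stays on C1.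

The saddle point comes next. There the reacting atoms form a ring of five atoms, and the shape is exo. I take the saddle point and the minima on both sides as optimised at B3LYP-D3(BJ)/def2-SVP in gas phase. Every other level here is a single point on those geometries. Two questions are open. How high is the barrier at each level? How much does each change of level move it? First the convention: unless something else is named, an energy here is an electronic energy at B3LYP-D3(BJ)/def2-SVP in the gas phase and a barrier is counted from the separated molecules.

I take the shifts now. To begin, I keep the functional and swap the basis set. Going from B3LYP-D3(BJ)/def2-SVP to B3LYP-D3(BJ)/6-31G(d)//B3LYP-D3(BJ)/def2-SVP, in electronic energy in the gas phase, moves the barrier, counted from the separated molecules, by 0.8 kcal/mol: the two values count as about the same. Now a new functional and a new basis set. Going from B3LYP-D3(BJ)/def2-SVP to M06-2X/def2-TZVP//B3LYP-D3(BJ)/def2-SVP, in electronic energy in the gas phase, raises the barrier, counted from the separated molecules, by 10.6 kcal/mol. Then one further functional on that same basis set. Going from B3LYP-D3(BJ)/def2-SVP to PBE0-D3(BJ)/def2-TZVP//B3LYP-D3(BJ)/def2-SVP, in electronic energy in the gas phase, raises the barrier, counted from the separated molecules, by 7.0 kcal/mol.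

That settles the shifts. What are the barriers themselves? In the same order, with the geometry's own level at the head, the barrier in electronic energy above the separated molecules in the gas phase, always with the saddle point and the minima on both sides as optimised at B3LYP-D3(BJ)/def2-SVP, comes to 2.9 kcal/mol at B3LYP-D3(BJ)/def2-SVP, 3.7 kcal/mol at B3LYP-D3(BJ)/6-31G(d), 13.5 kcal/mol at M06-2X/def2-TZVP and 9.9 kcal/mol at PBE0-D3(BJ)/def2-TZVP.

Where does the ring product end up? The calculation starts me off with a -47.6 kcal/mol reaction energy in electronic energy between the separate, relaxed molecules of the two sides at B3LYP-D3(BJ)/def2-SVP in the gas phase. Beside it stands a -46.3 kcal/mol reaction energy in electronic energy between the separate, relaxed molecules of the two sides at B3LYP-D3(BJ)/6-31G(d)//B3LYP-D3(BJ)/def2-SVP in the gas phase. Then comes a -38.1 kcal/mol reaction energy in electronic energy between the separate, relaxed molecules of the two sides at M06-2X/def2-TZVP//B3LYP-D3(BJ)/def2-SVP in the gas phase. The last entry in my row is a -36.7 kcal/mol reaction energy in electronic energy between the separate, relaxed molecules of the two sides at PBE0-D3(BJ)/def2-TZVP//B3LYP-D3(BJ)/def2-SVP in the gas phase.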